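Start from the groups at the reacting atoms in `CS[C:3](=[S:1])[O:7][c:2]1ccc(C)cc1>>CS[C:3]([S:1][c:2]1ccc(C)cc1)=[O:7]`. The step drawn here, read from left to right, is a 1,3 shift of an aryl group from oxygen to sulfur in O-aryl thiono compounds. In the reactant, C3 is a thiocarbonyl carbon: it bears a double bond to S1, a single bond to O7, and a methylthio group. S1 is terminal, bonded to C3 alone. O7 links C3 to C2, a carbon of a six-membered benzene ring. C2 carries no hydrogen, and a methyl group sits on the ring carbon para to it. At C2, the aryl group changes its partner: C2-O7 breaks and C2-S1 forms. At C3, O7-C3 rises to a double bond and C3-S1 drops to a single bond. In the product, C3 bears O7 as a carbonyl oxygen next to S1 and the methylthio sulfur, and S1 bridges C3 and the ring at C2. Gas phase, electronic energies, barriers from the reactant at its lowest located minimum; the geometries come from B3LYP-D3(BJ)/def2-SVP. This step's barrier is 41.3 kcal/mol at B3LYP/def2-SVP and 41.0 kcal/mol at B3LYP-D3(BJ)/def2-SVP: it moves by -0.3 kcal/mol. In its class 253 steps are computed alike, median move -0.2 kcal/mol; eight of ten are found in the span from -0.5 kcal/mol to +0.3 kcal/mol: this step lies inside that span. At -0.2 kcal/mol the class's median move adds little, so the allowance matters most; the barrier at B3LYP-D3(BJ)/def2-SVP of a next step computed alike is estimated by its barrier at B3LYP/def2-SVP with the class's median added, give or take 0.5 kcal/mol: the sum lay that near in eight of ten or more of the steps counted. Before anything is added, this step's two barriers stand 0.3 kcal/mol apart; once the median is added the distance is 0.1 kcal/mol (the sum: 41.1 kcal/mol): within the allowance. This step is one of the 253 steps counted.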